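The molecule on the left of `COC(=O)c1ccc([C:3](=[O:2])[SiH:8](C)C)cc1>>COC(=O)c1ccc([C:3][O:2][SiH:8](C)C)cc1` has a carbonyl carbon, C3, with three partners: O2 through a double bond, the silicon atom Si8 through a single bond, and one carbon of a benzene ring. Besides C3, Si8 carries one hydrogen and two methyl groups, and the ring position para to C3 holds a methyl ester group. The step drawn here, read from left to right, is a 1,2-shift of silicon from carbon to oxygen in an acylsilane.

The molecule on the right is an isomer of the one on the left, with its atoms joined in a different sequence. Read outward from the ring, the chain runs through C3 to O2 and from O2 to Si8, with O2 as a bridge between carbon and silicon. One bond forms and one breaks. Si8-O2 is the new bond, and Si8-C3 is lost: Si8 passes from C3 to O2, its neighbour in the reactant. C3-O2 drops to a single bond. Counting a double bond as two, C3 has four bonds in the reactant and two in the product, one to the ring and one to O2. It bears no hydrogen and is drawn as a neutral divalent carbon, the carbene centre of the product. O2 has two bonds on each side, both to C3 on the left and one each to C3 and Si8 on the right. Si8 has four bonds on each side, with O2 in the place of C3. Neither side of the drawing carries a formal charge.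

The comparison is of electronic energies in the gas phase; both levels are run on one set of geometries, from B3LYP-D3(BJ)/def2-SVP; reaction energies are differences between the reactant and the product, each at its lowest located minimum. For this step the calculation gives a reaction energy of 28.6 kcal/mol at B3LYP/def2-SVP and of 30.9 kcal/mol at B3LYP-D3(BJ)/def2-SVP: the reaction energy shifts by +2.3 kcal/mol. Over 105 counted steps of this class, shifts run from +0.9 kcal/mol to +2.8 kcal/mol in eight cases of ten, with a median of +1.8 kcal/mol; among those counted, this step lies inside that span. As to a further step of the class, add 1.8 kcal/mol to its reaction energy at B3LYP/def2-SVP to estimate the one at B3LYP-D3(BJ)/def2-SVP; the margin is 1.0 kcal/mol (how far the span above reaches from its median); the margin tells how well the one level can stand in for the other in this class, not how accurate either is. Applied to this step, the rule turns 28.6 kcal/mol into 30.4 kcal/mol (plus 1.8 kcal/mol); the value computed at B3LYP-D3(BJ)/def2-SVP is 30.9 kcal/mol, 0.5 kcal/mol away, inside the margin.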